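In `c1cc(-[c:7]2nc[cH:8][n:5][n:1]2)co1.Fc1cccc([C:3]#[CH:9])c1>>Fc1cccc(-[c:3]2[cH:8]cn[c:7](-c3ccoc3)[cH:9]2)c1.[N:1]#[N:5]` two bonds have to form, C8-C3 and C7-C9, and two have to break, C8-N5 and N1-C7. C7 carries the furan ring and stands beside N1 in a six-membered ring of three nitrogens and three carbons, and C8 stands beside N5. C3 carries the fluorophenyl ring, and C9 is the alkyne carbon with the hydrogen. N5 and N1 are neighbours in the ring and make up dinitrogen in the products, while C3, C8, C7 and C9 end up in a new pyridine ring.

Does anything stop on the way from the two molecules to the products? As drawn, from left to right, this step is a Diels-Alder reaction of a triazine or pyridazine with an alkyne in which dinitrogen leaves in the same kinetic step. From the saddle point the path followed at this level leads down to the aromatic ring and dinitrogen and passes the bicyclic adduct's geometry without stopping at a minimum.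

How high, then, is the climb to that saddle point? Energies need a convention, and here it is this: unless the sentence names something else, read every energy as electronic energy at ωB97M-V/def2-TZVP on geometries from B3LYP-D3(BJ)/def2-SVP in the gas phase and every barrier as measured from the separated molecules. With this settled, the saddle point of the step has a barrier that comes to 24.5 kcal/mol above the separated molecules, in electronic energy at ωB97M-V/def2-TZVP//B3LYP-D3(BJ)/def2-SVP in the gas phase.

From where else can that climb be counted? The two partners also form a complex, and this minimum at the reactant end of the path is a starting point of its own. The same saddle point then has a barrier that comes to 29.4 kcal/mol above the complex of the two partners, in electronic energy at ωB97M-V/def2-TZVP//B3LYP-D3(BJ)/def2-SVP in the gas phase.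

How far apart do the two zeros lie at the level that made the geometries? Counted from the complex of the two partners the barrier in electronic energy at B3LYP-D3(BJ)/def2-SVP in the gas phase is 6.9 kcal/mol higher than counted from the separated molecules. The depth of the complex is no sharp number here: in a double-zeta basis close partners borrow each other's basis functions, and that lowers both the complex and the transition state by a few kcal/mol against the separated molecules.

What happens when the structures stay as they are and the level of theory changes? On the geometries optimised at B3LYP-D3(BJ)/def2-SVP, the saddle point's and those of the minima on both sides, the barrier in electronic energy above the separated molecules in the gas phase comes to 22.2 kcal/mol at B3LYP-D3(BJ)/def2-SVP, 30.7 kcal/mol at B3LYP/6-31G(d), 18.5 kcal/mol at PBE0-D3(BJ)/def2-SVP, 24.8 kcal/mol at ωB97X-D/def2-SVP and 24.5 kcal/mol at ωB97M-V/def2-TZVP. Each of these levels can now be held against the level that made the geometries, one at a time. Opening the comparison, set against B3LYP-D3(BJ)/def2-SVP, B3LYP/6-31G(d)//B3LYP-D3(BJ)/def2-SVP raises the barrier, counted from the separated molecules, by 8.5 kcal/mol; both barriers are in electronic energy in the gas phase. Next in the row, set against B3LYP-D3(BJ)/def2-SVP, PBE0-D3(BJ)/def2-SVP//B3LYP-D3(BJ)/def2-SVP lowers the barrier, counted from the separated molecules, by 3.7 kcal/mol; both barriers are in electronic energy in the gas phase. For the third comparison, set against B3LYP-D3(BJ)/def2-SVP, ωB97X-D/def2-SVP//B3LYP-D3(BJ)/def2-SVP raises the barrier, counted from the separated molecules, by 2.6 kcal/mol; both barriers are in electronic energy in the gas phase.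

Where does the step lead? The step has a reaction energy that comes to -96.7 kcal/mol between the minima at the two ends of the path, in electronic energy at ωB97M-V/def2-TZVP//B3LYP-D3(BJ)/def2-SVP in the gas phase. It also has a reaction energy that comes to -92.4 kcal/mol between the minima at the two ends of the path, in electronic energy at B3LYP-D3(BJ)/def2-SVP in the gas phase.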